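The bonds that have to be made and broken are named by the atom labels of the drawn reaction: `C[C:9](C[C:2](O)([OH:1])[CH2:5]O)=[O:4]>>C[C:9](C[C:2](O)=[O:1])([OH:4])[CH2:5]O`. A carbon-carbon bond forms, a hydrogen-oxygen bond forms, a carbon-carbon bond breaks, a hydrogen-oxygen bond breaks, a carbon-oxygen single bond becomes a double bond and a carbon-oxygen double bond becomes a single bond: this pattern the step shares with the other members of its class, steps that start from one molecule, all from two public data sets, all recomputed at one level. Of a structure only the changing bonds, and which of them have an atom in common, decide on membership; 10 non-hydrogen atoms is the largest member's size. The reactant is a single open-chain molecule with two functional centres, C2 and C9, joined by one methylene carbon. C2 is a saturated carbon with four single bonds to non-hydrogen atoms: O1, a second oxygen, C5 and the methylene carbon. Both oxygen atoms on C2 are hydroxyl oxygens, and H1 is the hydrogen on O1. C5 is the carbon of a hydroxymethyl group. C9 is a ketone carbon, with a double bond to O4 and a methyl group beside the methylene link. In the reactant C5 and C9 stand three bonds apart along the chain, through C2 and the methylene carbon. No atom of either structure carries a formal charge. C2-C5 breaks and C5-C9 forms, which hands the hydroxymethyl group from C2 to C9. O1-H1 breaks and O4-H1 forms, which hands H1 from O1 to O4. C2-O1 rises to a double bond, and C9-O4 drops to a single bond. At the saddle point the reacting atoms C2, O1, H1, O4, C9 and C5 form a ring of six atoms. New in the product are a carboxylic acid group at C2 and a tertiary alcohol centre at C9, which now bears the hydroxymethyl group. In this class one molecule passes through the saddle point; level, geometries and harmonic frequencies: B3LYP-D3(BJ)/def2-SVP; an ideal gas, 298.15 K, 1 atm; barriers count from the minimum at the reactant end of the path. To the electronic barrier are added the changes in zero-point energy and thermal enthalpy and the entropy term, which is minus the temperature times the change in entropy. The electronic barrier of this step, 58.2 kcal/mol, becomes 56.6 kcal/mol in free energy: the correction amounts to -1.6 kcal/mol. Over 162 counted steps of the class: a median correction of -2.6 kcal/mol, -4.0 kcal/mol to -1.5 kcal/mol for four in five; this step's correction lies inside that range. For a further step of the class: its electronic barrier less 2.6 kcal/mol, margin 1.4 kcal/mol: enough in at least four of five counted steps. Tried on this step: 58.2 kcal/mol with 2.6 kcal/mol taken off comes to 55.6 kcal/mol; the calculation gives 56.6 kcal/mol: 1.0 kcal/mol off, inside the margin. This step's electronic barrier is better taken from ωB97M-V/def2-TZVP, which on the same geometries gives 65.4 kcal/mol.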